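The bonds at stake stand in the labelled reaction `C[Si](C)(C)C/[C:5](=[CH:7]/[N-:4][N+:9]#[C:2]C)[CH3:6]>>C[Si](C)(C)C[C:5](/[CH:7]=[N:4]\[N:9]=[CH:2]\C)=[CH2:6]`: H6-C6 breaks and H6-C2 forms.

What else changes in the drawing? H6 starts on the methyl carbon C6. C5 carries C6, C7 and a trimethylsilylmethyl group. C7 is joined to N4, N4 to N9, and N9 to C2, which bears a methyl group. C6-C5 rises to a double bond, C7-N4 rises to a double bond, and C5-C7 drops to a single bond. N9-C2 is drawn triple on the left and double on the right. The left side has a negative charge on N4 and a positive charge on N9, and the right side has no formal charges.

The step drawn here, read from left to right, is a [1,6] shift of hydrogen from a methyl group, cis to the dipole on the far carbon of the vinyl group, to the nitrile carbon of an N-vinyl nitrile imine, giving an azine. This shift is one of two rival steps of this nitrile imine, and this calculation does not show it to beat the other, ring closure to a 4H-pyrazole.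

Where do the structures come from? The saddle point and the minima on both sides were optimised at B3LYP-D3(BJ)/def2-SVP in the gas phase. Every other level named below is a single point on those structures. Two questions remain open: how high is the barrier, and how far does the number differ from level to level?

Unless something else is named, an energy here is an electronic energy at B3LYP-D3(BJ)/def2-SVP in the gas phase and a barrier is counted from the reactant at its lowest located minimum. The path that carries H6 from C6 to C2 has a barrier of 23.1 kcal/mol in electronic energy above the reactant at its lowest located minimum at B3LYP-D3(BJ)/def2-SVP in the gas phase. For the step as a whole, the calculation finds a reaction energy of -19.9 kcal/mol in electronic energy between the reactant and the product, each at its lowest located minimum at B3LYP-D3(BJ)/def2-SVP in the gas phase.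

What does B3LYP/6-31G(d) give? This single point carries a barrier of 26.6 kcal/mol in electronic energy above the reactant at its lowest located minimum at B3LYP/6-31G(d)//B3LYP-D3(BJ)/def2-SVP in the gas phase. Between the two ends of the step stands a reaction energy of -18.9 kcal/mol in electronic energy between the reactant and the product, each at its lowest located minimum at B3LYP/6-31G(d)//B3LYP-D3(BJ)/def2-SVP in the gas phase. Going from B3LYP-D3(BJ)/def2-SVP to B3LYP/6-31G(d)//B3LYP-D3(BJ)/def2-SVP, in electronic energy in the gas phase, raises the barrier, counted from the reactant at its lowest located minimum, by 3.5 kcal/mol.

Where does the step stand at PBE0-D3(BJ)/def2-SVP, and where at PBE0-D3(BJ)/def2-TZVP? The first of these single points has a barrier of 22.3 kcal/mol in electronic energy above the reactant at its lowest located minimum at PBE0-D3(BJ)/def2-SVP//B3LYP-D3(BJ)/def2-SVP in the gas phase. For the two ends it gives a reaction energy of -18.4 kcal/mol in electronic energy between the reactant and the product, each at its lowest located minimum at PBE0-D3(BJ)/def2-SVP//B3LYP-D3(BJ)/def2-SVP in the gas phase. Going from B3LYP-D3(BJ)/def2-SVP to PBE0-D3(BJ)/def2-SVP//B3LYP-D3(BJ)/def2-SVP, in electronic energy in the gas phase, moves the barrier, counted from the reactant at its lowest located minimum, by 0.8 kcal/mol: the two values count as about the same. The second single point returns a barrier of 22.7 kcal/mol in electronic energy above the reactant at its lowest located minimum at PBE0-D3(BJ)/def2-TZVP//B3LYP-D3(BJ)/def2-SVP in the gas phase. Its figure for the two ends is a reaction energy of -19.7 kcal/mol in electronic energy between the reactant and the product, each at its lowest located minimum at PBE0-D3(BJ)/def2-TZVP//B3LYP-D3(BJ)/def2-SVP in the gas phase. Going from B3LYP-D3(BJ)/def2-SVP to PBE0-D3(BJ)/def2-TZVP//B3LYP-D3(BJ)/def2-SVP, in electronic energy in the gas phase, moves the barrier, counted from the reactant at its lowest located minimum, by 0.4 kcal/mol: the two values count as about the same.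

And at ωB97X-D/def2-SVP and ωB97X-D/def2-TZVP? The saddle point now comes out with a barrier of 23.8 kcal/mol in electronic energy above the reactant at its lowest located minimum at ωB97X-D/def2-SVP//B3LYP-D3(BJ)/def2-SVP in the gas phase. The step as a whole has a reaction energy of -22.0 kcal/mol in electronic energy between the reactant and the product, each at its lowest located minimum at ωB97X-D/def2-SVP//B3LYP-D3(BJ)/def2-SVP in the gas phase. Going from B3LYP-D3(BJ)/def2-SVP to ωB97X-D/def2-SVP//B3LYP-D3(BJ)/def2-SVP, in electronic energy in the gas phase, moves the barrier, counted from the reactant at its lowest located minimum, by 0.7 kcal/mol: the two values count as about the same. The last single point yields a barrier of 24.7 kcal/mol in electronic energy above the reactant at its lowest located minimum at ωB97X-D/def2-TZVP//B3LYP-D3(BJ)/def2-SVP in the gas phase. For the step as a whole, it gives a reaction energy of -23.1 kcal/mol in electronic energy between the reactant and the product, each at its lowest located minimum at ωB97X-D/def2-TZVP//B3LYP-D3(BJ)/def2-SVP in the gas phase. Going from B3LYP-D3(BJ)/def2-SVP to ωB97X-D/def2-TZVP//B3LYP-D3(BJ)/def2-SVP, in electronic energy in the gas phase, raises the barrier, counted from the reactant at its lowest located minimum, by 1.6 kcal/mol.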